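`COC[C:7]1=[CH:5][C:6](=O)[C@@H:2]1C#N`

Reading the groups as drawn: C2 carries a cyano group and one hydrogen and is the stereocentre of the left-hand structure, C7 carries a methoxymethyl group, C5 carries one hydrogen, and C6 is the carbonyl carbon: `COC[C:7]1=[CH:5][C:6](=O)[C@@H:2]1C#N>>COC/[C:7]([CH:5]=[C:6]=O)=[CH:2]/C#N`. As drawn, from left to right, this step is an electrocyclic ring opening of a cyclobutenone to a vinylketene.

Left side, ring check: four carbons, with C2, C5, C6 and C7 as the ring atoms. The ring holds one carbon-carbon double bond, C5 to C7, and the carbonyl oxygen stands outside the ring on C6. C2 is the ring's saturated carbon, bonded to the carbonyl carbon on one side and to the alkene carbon C7 on the other. The cyano group is therefore attached to the ring carbon that links those two, and the methoxymethyl group is attached to the alkene carbon next to it.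

One molecule in, one molecule out, the same atoms on both sides. All four ring bonds are on the list of changes, and no bond forms between atoms that were unbonded. C6-C2 breaks, the one bond lost, and the ring is open. C6-C5 rises to a double bond, and with the carbon-oxygen double bond that gives C6 two double bonds: the ketene end of the product. C7-C2 rises to a double bond, which leaves C2 bearing its hydrogen and cyano group on an alkene carbon, with the stereocentre gone. C5-C7 drops to a single bond, and this is now the link between the ketene unit and the new alkene, with the methoxymethyl group still on C7.

B3LYP-D3(BJ)/def2-SVP for energies, geometries and harmonic frequencies alike, an ideal gas at 298.15 K and 1 atm; in this class one molecule passes through the saddle point, and barriers count from the minimum at the reactant end of the path. Added here are the changes in zero-point energy and thermal enthalpy and the entropy term, which is minus the temperature times the change in entropy. The barrier goes from 20.5 kcal/mol in electronic energy to 18.9 kcal/mol in free energy: by -1.6 kcal/mol. One molecule keeps its translation and nearly all its rotation: the entropy term alone comes to -0.1 kcal/mol. Four in five of 96 counted reactions of the class show a correction from -2.0 kcal/mol to -1.0 kcal/mol, median -1.4 kcal/mol; here it lies inside that range. For a further reaction of the class: its electronic barrier less 1.4 kcal/mol, margin 0.6 kcal/mol: enough in at least four of five counted reactions. Here: 20.5 kcal/mol less 1.4 kcal/mol leaves 19.1 kcal/mol, against 18.9 kcal/mol computed: 0.2 kcal/mol apart, inside the margin.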